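What does this chain do when it reacts with itself, and how high is the barrier?

Start with the groups as the drawing has them: `FC(F)/[CH:9]=[CH:3]/[CH:2]=[CH:1]/CCCC[CH:5]=[CH2:6]>>FC(F)[C@@H:9]1[CH2:6][C@H:5]2CCCC[C@@H:1]2[CH:2]=[CH:3]1`. C9 carries a difluoromethyl group and stands in a double bond to C3. C3 is joined by a single bond to C2, and C2 stands in a double bond to C1, so C9, C3, C2 and C1 make a conjugated diene with the difluoromethyl group on its C9 end. The other end of the diene, C1, carries a tether of four methylene groups. That tether ends at C5, which stands in a double bond to C6, and C6 is a methylene end with only hydrogen on it. So one molecule has both a diene and an alkene, and the tether joins C1 to C5.

Now read the product side. C1-C5 is a new bond, and it closes a six-membered ring made of C1, the four tether carbons and C5. C9-C6 is the other new bond, and with it a second six-membered ring closes, made of C1, C2, C3, C9, C6 and C5. The two rings share C1 and C5, so the product is a fused bicycle, and this is an intramolecular Diels-Alder step. The open chain has three double bonds as drawn, and the product has one, between C2 and C3. C9 is now a ring carbon, bonded to C3 and C6, and the drawing gives C1, C5 and C9 each a defined configuration.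

No structure was relaxed in a solvent: each number there rests on single points at the gas-phase geometries and is set against the gas phase; energies are electronic, at B3LYP-D3(BJ)/def2-SVP, the barrier counted from the minimum at the reactant end of the path; 0.5 kcal/mol or less counts as about the same. For this step the calculation finds a barrier of 15.3 kcal/mol in the gas phase. C9 keeps its difluoromethyl group through the step. The conductor-like model raises the barrier by 0.3 kcal/mol in acetonitrile and raises it by 0.2 kcal/mol in toluene: both count as about the same as in the gas phase. SMD raises the barrier by 0.1 kcal/mol in acetonitrile and lowers it by 0.1 kcal/mol in toluene: both count as about the same as in the gas phase. C1 keeps its tether through the step, and the tether becomes part of the first ring. Which of the two continuum models is used, the conductor-like one or SMD, moves the barrier by no more than 0.5 kcal/mol for either solvent. The charges are IAO charges. The labelled atoms are the diene carbons C9, C3, C2 and C1 and the alkene carbons C5 and C6: at them C1-C5 and C9-C6 form, C2-C3 rises to a double bond, and C1-C2, C3-C9 and C5-C6 each drop to a single bond. At the transition state the labelled atoms bear about as much charge, signs aside, as at the reactant end of the path. Of every 100 steps computed alike whose labelled atoms bear about as much charge, signs aside, at the transition state, acetonitrile in the conductor-like model lowers the barrier in 47, leaves it about the same in 35 and raises it in 18: this step is one of the 35 with about the same barrier; in SMD acetonitrile leaves this step's barrier about the same.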